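Notes to self, two drawings to keep side by side: `C1C[n:14]2[c:10]1[n:2][cH:6][cH:3]2>>C1C[N:14]=[C:10]1[N:2]=[C:6]=[CH2:3]` is the first reaction and `C=[C:8](N)[CH2:12][C:4](N)=[O:11]>>C=[C:8](N)[O:11][C:4](N)=[CH2:12]` is the second reaction. Once everything is counted through to the free energy, which sits higher, the barrier for opening the fused imidazole into an open cumulated chain or the barrier for moving an aminovinyl group from carbon to oxygen, and by how much?

Start with the first reaction. Its reactant, `C1C[n:14]2[c:10]1[n:2][cH:6][cH:3]2`, is a bicyclic molecule: an imidazole ring fused to a four-membered ring. The five atoms of the imidazole ring are N14, C10, N2, C6 and C3, in that order round the ring. N14 and C10 are the fusion atoms, and they are bonded to each other. The four-membered ring closes through two unlabelled methylene carbons, one on N14 and one on C10. N14 has three bonds to heavy atoms and carries no hydrogen; N2 has two and carries none either. C6 and C3 are the two ring carbons with a hydrogen each, and H6 is the one on C6. Counting the four on the methylene carbons, the drawing has six bonds to hydrogen.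

Now the product, `C1C[N:14]=[C:10]1[N:2]=[C:6]=[CH2:3]`. The five-membered ring is gone: C3-N14 breaks, and that is the bond that opens it. The hydrogen moves from one carbon to its neighbour: C6-H6 breaks and C3-H6 forms. C3 ends as a terminal methylene carbon with two hydrogens, and C6 ends with none. Around the old ring, three bonds change order. C10-N14 rises to a double bond, and that double bond lies inside the four-membered ring. C10-N2 drops to a single bond. N2-C6 rises to a double bond. What is there at the end that was not there at the start is a four-membered ring with one carbon-nitrogen double bond, and on C10 an open chain running through N2 and C6 out to C3, with double bonds in a row, a ketenimine. The four-membered ring itself stays whole, and the two methylene carbons in it are untouched. At the transition state the reacting atoms form a ring of six atoms.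

Then the second reaction. Its reactant, `C=[C:8](N)[CH2:12][C:4](N)=[O:11]`, is an open chain with no ring anywhere. One end is an amide: C4 carries an amino group and a double bond to O11. C12 is the methylene carbon next to it, and it links C4 to C8. C8 carries a second amino group and a double bond to a terminal methylene carbon, unlabelled, and I'll call that unit an aminovinyl group. Two amino groups and two methylene carbons give eight bonds to hydrogen, and none of them takes part.

In the product, `C=[C:8](N)[O:11][C:4](N)=[CH2:12]`, the aminovinyl group hangs on oxygen. C12-C8 breaks and C8-O11 forms. The group has moved from C12 to O11. C12-C4 rises to a double bond. C4-O11 drops to a single bond. The amide is gone. C4 and C12 now make an aminovinyl group of their own, and O11 is an ether oxygen between two aminovinyl groups. The product drawing is symmetric about O11, which the reactant drawing is not. At the transition state the reacting atoms form a ring of four atoms.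

Side by side, then. Each drawing has seven heavy atoms: five carbons and two nitrogens in the first reaction, four carbons, two nitrogens and one oxygen in the second. Each has a bond between heavy atoms that breaks, and each ends with a new arrangement of double bonds. The first reaction forms one bond and breaks two; the second forms one and breaks one. The first reaction has three bonds that change order on top of these, the second two. The rings differ: the first reaction starts with two rings and ends with one, the second has none at either end. The nitrogens differ too. In the first reaction both are among the atoms whose bonds change, whereas in the second both sit in amino groups outside the changing bonds. The new bond in the first reaction ends at a hydrogen; the new bond in the second joins carbon to oxygen.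

Read off the two lists of changing bonds, one or more of the bonds that form or break in the first reaction end at a hydrogen atom, in the second reaction none does; both start from one molecule and end as one; the two are paired because their electronic barriers lie within 5.0 kcal/mol, their heavy atoms within three, they share no molecule and are not of one class.

The level is ωB97M-V/def2-TZVP on geometries from B3LYP-D3(BJ)/def2-SVP in the gas phase throughout; each barrier is counted from the minimum at the reactant end of the path. Zero-point and thermal terms come from a frequency calculation at B3LYP-D3(BJ)/def2-SVP, at 298.15 K.

For the first reaction, in kcal/mol: 91.8 in electronic energy, 86.1 with zero-point energy, 86.6 as an enthalpy, 85.7 as a free energy (harmonic, 1 atm), 85.5 as a free energy (low modes after Grimme, 1 M).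

From electronic energy to free energy, the second reaction's barrier in kcal/mol reads 91.6 (electronic energy), 87.8 (zero-point energy added), 88.0 (enthalpy), 88.1 (free energy, harmonic, 1 atm), 87.8 (free energy, low modes after Grimme, 1 M).

One arrow in each drawing, one structure on each side of it. From 1 atm to 1 M neither free-energy barrier moves: in each reaction one species becomes one saddle point. What is left of the last step once the standard state is set aside, -0.2 in the first reaction and -0.3 kcal/mol in the second, is the low modes' treatment after Grimme.

The two barriers, within 1.0 kcal/mol of each other in electronic energy, lie 2.3 kcal/mol apart in free energy (low modes after Grimme, 1 M), the second reaction's the higher. Zero-point energy changes the first reaction's barrier less the second's by -1.9, the step to enthalpy by +0.3, the step to free energy by -1.0 and the last step by +0.1 kcal/mol: -2.5 kcal/mol in all, from +0.2 kcal/mol in electronic energy to -2.3 kcal/mol in free energy (low modes after Grimme, 1 M); a plus raises the first reaction's barrier against the second's. Of the four steps zero-point energy moves the gap most; in 74 of every 100 pairs of this kind (a hydrogen at the changing bonds in one reaction alone; both from one molecule to one) drawn as this one is, computed alike, in which one step leads at all, the same step leads. Adding zero-point energy moves the first reaction's barrier by -5.7 and the second reaction's by -3.8 kcal/mol: the first reaction's step is the lower by 1.9 kcal/mol.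

C6-H6 sits in the reactant on the imidazole ring, at the carbon between N2 and C3, and it breaks. The first reaction has six modes above 2,500 cm-1 in the reactant and five at the saddle point; the second has eight and eight; in both the first count equals the number of bonds to hydrogen atoms; in the first reaction one bond to hydrogen breaks, C6-H6, and one such mode is missing at the saddle point; in the second reaction none breaks and none is missing. The hydrogens of the first reaction all sit on carbon, those of the second on carbon and on nitrogen. Taking the stretches of those bonds apart from everything else, the modes above 2,500 cm-1 move the first reaction's barrier by -4.8 and the second's by +0.4 kcal/mol: the first reaction's part is the lower by 5.2 kcal/mol; all other modes together move the first's by -0.9 and the second's by -4.2 kcal/mol. Back to this pair, the imidazole opening and the aminovinyl shift: as in 79 of 100 pairs of this kind, the reaction with a hydrogen among the atoms whose bonds form or break has the lower zero-point step; this share is counted over all pairs of the kind, and asks only which zero-point step is the lower. The modes above 2,500 cm-1 are the stretches of the bonds to hydrogen; in the first reaction the hydrogen whose bond breaks has no such stretch at the saddle point, and that stretch's zero-point energy comes off the barrier; the modes above 2,500 cm-1 put 5.2 kcal/mol between the two zero-point steps, and all other modes together take back 3.3 kcal/mol of it.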